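The bonds to be made and broken are all in this drawing: `FC(F)(F)[C:2]#[N+:8][O-:4].COC(=O)[C:9]#[C:7]C(F)(F)F>>COC(=O)[c:9]1[o:4][n:8][c:2](C(F)(F)F)[c:7]1C(F)(F)F`. The step drawn here, read from left to right, is a 1,3-dipolar cycloaddition of a nitrile oxide to an alkyne.

Two bonds have to be made, C2-C7 and O4-C9. No bond breaks outright. C2-N8 and C7-C9 are triple bonds in the reactants, and each drops to a double bond. N8-O4 is drawn as a single bond on both sides of the arrow, and the drawing gives it no change.

Now the partners, one at a time. The nitrile oxide `[O-:4][N+:8]#[C:2]C(F)(F)F` contributes a chain of three atoms, C2, N8 and O4. N8 carries the formal positive charge and O4 the formal negative charge. C2 bears a trifluoromethyl group, the one substituent on this molecule. The alkyne `COC(=O)[C:9]#[C:7]C(F)(F)F` contributes its two triply bonded carbons, C7 and C9. C7 bears a trifluoromethyl group. C9 bears a methyl ester group, attached through the carbonyl carbon. Neither alkyne carbon carries a hydrogen.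

The two alkyne carbons bear different groups, so the ends of the partners can pair in two ways, and the drawing takes one of them: the oxygen end of the nitrile oxide goes to the ester-bearing carbon, and its carbon end goes to the alkyne carbon with the trifluoromethyl group.

What is new in `COC(=O)[c:9]1[o:4][n:8][c:2](C(F)(F)F)[c:7]1C(F)(F)F` is a ring of five atoms, O4, N8, C2, C7 and C9, and the formal charges are gone. Its two trifluoromethyl groups stand on neighbouring ring carbons, C2 and C7, and the ester group stands on C9, next to the ring oxygen.

On geometries from B3LYP-D3(BJ)/def2-SVP throughout: electronic energies in the gas phase, with barriers from the separated molecules. This step's barrier is 6.7 kcal/mol at B3LYP-D3(BJ)/def2-SVP and 11.0 kcal/mol at ωB97M-V/def2-TZVP: it moves by +4.3 kcal/mol. That move has a median of +4.4 kcal/mol in its class (111 steps computed alike) and runs from +3.4 kcal/mol to +6.1 kcal/mol in eight of ten: this step lies inside that span. For a next step of this class computed alike: add the class's median to the barrier at B3LYP-D3(BJ)/def2-SVP and allow for 1.7 kcal/mol: in eight of ten or more of these steps the sum lay that near the barrier at ωB97M-V/def2-TZVP. This step's own sum, 11.1 kcal/mol, misses its barrier at ωB97M-V/def2-TZVP by 0.1 kcal/mol: within the allowance; taken as it is, the barrier at B3LYP-D3(BJ)/def2-SVP misses that at ωB97M-V/def2-TZVP by 4.3 kcal/mol; this step is itself among the 111 steps counted.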